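In `O=[C:7]=[CH2:3].CCO[CH:9]=[CH2:1]>>CCO[C@@H:9]1[CH2:3][C:7](=O)[CH2:1]1`, C3-C9 forms, C7-C1 forms, C3-C7 drops to a single bond and C1-C9 drops to a single bond. As drawn, from left to right, this step is a [2+2] cycloaddition of a ketene with an alkene to a cyclobutanone. The left side holds two molecules: ketene, `[CH2:3]=[C:7]=O`, and ethyl vinyl ether, `[CH2:1]=[CH:9]OCC`. In ketene the central carbon C7 is double-bonded to oxygen on one side and to the methylene carbon C3 on the other. In the ether the methylene carbon C1 is double-bonded to C9, and C9 carries one hydrogen and, through oxygen, the ethyl group. The right side holds one molecule, the cyclobutanone `CCO[CH:9]1[CH2:3][C:7](=O)[CH2:1]1`, whose ring has four atoms. In that ring C3 and C1 flank the ketone carbon C7, and C9 stands across the ring from C7. One set of geometries, optimised at B3LYP-D3(BJ)/def2-SVP, serves both levels; electronic energies in the gas phase are used throughout; each reaction energy is taken between the separate, relaxed molecules of the two sides. From B3LYP-D3(BJ)/def2-SVP to B3LYP-D3(BJ)/def2-TZVP this step's reaction energy goes from -22.8 kcal/mol to -16.8 kcal/mol: the reaction energy shifts by +6.0 kcal/mol. In this class, with 85 steps counted, the shift has its median at +6.3 kcal/mol; +5.6 kcal/mol to +7.1 kcal/mol holds eight of ten; among those counted, this step lies inside that span. On a further step of the class, its reaction energy at B3LYP-D3(BJ)/def2-SVP plus 6.3 kcal/mol stands for the one at B3LYP-D3(BJ)/def2-TZVP, with a margin of 0.8 kcal/mol, that span's farthest reach from its median; such a margin covers the move from one level to the other and says nothing of the error left at the second. For this step the rule yields -22.8 kcal/mol plus 6.3 kcal/mol, that is -16.5 kcal/mol, where B3LYP-D3(BJ)/def2-TZVP gives -16.8 kcal/mol; 0.3 kcal/mol apart, inside the margin.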